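`C[C:6](/[CH:2]=[N:8]/Cc1ccccc1)=[N+:7]=[N-:9]`

Look at the structures before you think about energies. C6 carries a methyl group and is the carbon of the diazo unit, which runs on through N7 to N9. Next to C6 stands C2, which bears one hydrogen and a double bond to N8. N8 carries the benzyl group. Here is the step as drawn: `C[C:6](/[CH:2]=[N:8]/Cc1ccccc1)=[N+:7]=[N-:9]>>C[c:6]1[cH:2][n:8](Cc2ccccc2)[n:9][n:7]1`. The step drawn here, read from left to right, is a ring closure of an alpha-diazoimine to a 1,2,3-triazole. Which bond is new? N8-N9 forms, and that link closes the ring. The product is drawn with a five-membered ring, and you will find the methyl group and the benzyl group still on it.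

What would you expect from these structures alone? The forecaster pictured the lone pair on N8 reaching N9. It reasoned that a ring with a strong nitrogen-nitrogen bond would arise from a diazo species of higher energy, and it expected a release of electronic energy. The barrier should cost mainly the bending of the linear diazo unit and the loss of imine conjugation. The forecaster expected a transition state close to the reactant. It guessed one value for the barrier and one for the reaction energy.

Now you can turn from the drawing to the calculation. The level is ωB97M-V/def2-TZVP//B3LYP-D3(BJ)/def2-SVP in the gas phase and the energies are given in electronic energy, unless something else is named; a barrier is counted from the reactant at its lowest located minimum. How high is the barrier? The calculation gives a 10.2 kcal/mol barrier in electronic energy above the reactant at its lowest located minimum at ωB97M-V/def2-TZVP//B3LYP-D3(BJ)/def2-SVP in the gas phase. The blind forecast of 9.0 kcal/mol for the barrier in electronic energy above the reactant at its lowest located minimum at ωB97M-V/def2-TZVP//B3LYP-D3(BJ)/def2-SVP in the gas phase came out 1.2 kcal/mol too low, which counts as a hit.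

But which barrier do you mean? One saddle point can be quoted in several kinds of energy, so let us walk along them in turn. What happens once you include the zero-point energy? Next comes a 9.9 kcal/mol barrier in electronic energy with zero-point energy above the reactant at its lowest located minimum at ωB97M-V/def2-TZVP//B3LYP-D3(BJ)/def2-SVP in the gas phase. The enthalpy of activation is the heat that must go in, at constant pressure, to carry the reactant to the saddle point. For this step you read a 9.4 kcal/mol barrier in enthalpy above the reactant at its lowest located minimum at ωB97M-V/def2-TZVP//B3LYP-D3(BJ)/def2-SVP in the gas phase. And free energy? With harmonic modes you reach a 10.7 kcal/mol barrier in free energy (harmonic, 1 atm) above the reactant at its lowest located minimum at ωB97M-V/def2-TZVP//B3LYP-D3(BJ)/def2-SVP in the gas phase. Now handle the low modes another way, and you find a 10.7 kcal/mol barrier in free energy (low modes after Grimme, 1 atm) above the reactant at its lowest located minimum at ωB97M-V/def2-TZVP//B3LYP-D3(BJ)/def2-SVP in the gas phase. Move to the other standard state, and you arrive at a 10.7 kcal/mol barrier in free energy (low modes after Grimme, 1 M) above the reactant at its lowest located minimum at ωB97M-V/def2-TZVP//B3LYP-D3(BJ)/def2-SVP in the gas phase.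

Where does the step lead? The path ends at a -30.4 kcal/mol reaction energy in electronic energy between the minima at the two ends of the path at ωB97M-V/def2-TZVP//B3LYP-D3(BJ)/def2-SVP in the gas phase. You also find a -26.1 kcal/mol reaction energy in electronic energy between the minima at the two ends of the path at B3LYP-D3(BJ)/def2-SVP in the gas phase. The step closes with a -29.0 kcal/mol reaction energy in electronic energy between the separate, relaxed molecules of the two sides at ωB97M-V/def2-TZVP//B3LYP-D3(BJ)/def2-SVP in the gas phase. The blind forecast of -32.0 kcal/mol for the reaction energy in electronic energy between the separate, relaxed molecules of the two sides at ωB97M-V/def2-TZVP//B3LYP-D3(BJ)/def2-SVP in the gas phase came out 3.0 kcal/mol too low.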